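`C[C-:7]=[N+:9]=[C:3](C)O.O[CH3:6]`

C6-C7, C3-H6 and C6-H6 are the bonds to find as you read this reaction: `C[C-:7]=[N+:9]=[C:3](C)O.O[CH3:6]>>C/[C:7](=[N:9]/[CH:3](C)O)[CH2:6]O`. The bonds that change in this step: a carbon-carbon bond forms, a carbon-hydrogen bond forms, a carbon-hydrogen bond breaks and a carbon-nitrogen double bond becomes a single bond; the members of its class, steps that start from two molecules, drawn from a public data set and recomputed here, share this pattern. Of a structure only the changing bonds, and which of them have an atom in common, decide on membership; 10 non-hydrogen atoms is the largest member's size.

What are the two molecules? One is an open chain of three heavy atoms, C7, N9 and C3, joined by two double bonds. C7 carries a methyl group and the formal negative charge, N9 carries the formal positive charge, and C3 carries a methyl group and a hydroxyl group. The other is methanol, in which C6 bears the hydroxyl group and three hydrogens, one of them H6. How do the two molecules become one? You break C6-H6 and make C6-C7, and that new bond links the methanol carbon to the end of the chain. Where does H6 go? Its new partner is C3: C3-H6 forms, and C3-N9 drops to a single bond. What is new in the product? C7 now bears a hydroxymethyl group through C6, C3 bears the former H6 and has four single bonds, and the two formal charges are gone.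

Counted from the separated molecules: electronic energies, gas phase, geometries from B3LYP-D3(BJ)/def2-SVP throughout. This step's barrier is 40.2 kcal/mol at B3LYP/def2-SVP and 35.5 kcal/mol at B3LYP-D3(BJ)/def2-SVP: it moves by -4.7 kcal/mol. In its class, 78 steps computed alike, the same change comes to -5.6 kcal/mol in the median and to between -7.5 kcal/mol and -4.2 kcal/mol in eight of ten: this step lies inside that span. An estimate for a next step of the class computed alike: its barrier at B3LYP/def2-SVP and the class's median on top, 1.9 kcal/mol either way, for the barrier at B3LYP-D3(BJ)/def2-SVP; eight of ten or more of the counted steps bear that out. This step's own barriers, 40.2 kcal/mol at B3LYP/def2-SVP and 35.5 kcal/mol at B3LYP-D3(BJ)/def2-SVP, differ by 4.7 kcal/mol; once the median is added the distance is 0.9 kcal/mol (the sum: 34.6 kcal/mol): within the allowance. This step belongs to the 78 steps counted.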